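I start with what is drawn: `C[CH:2]=[N+:4]=[N-:3].CCOC(=O)[CH:9]=[C:8](C)C>>CCOC(=O)[C@H:9]1[N:3]=[N:4][C@@H:2](C)[C:8]1(C)C`. C2 carries a methyl group and a hydrogen, and it is bonded to N4 of the diazo group. N3 is the end of that group. C8 carries two methyl groups. C9 carries a hydrogen and the ethyl ester group. C8 and C9 share the double bond. In the product a ring closes, and I count five atoms in it: C2, C8, C9, N3 and N4. Two bonds form, C2-C8 and N3-C9. C8-C9 drops to a single bond, and C2-N4 drops to a single bond. As drawn, from left to right, this step is a 1,3-dipolar cycloaddition of a diazo compound to an alkene.

Now the height of the climb. The forecaster reasoned that the ester group would lower the barrier. It reasoned that the methyl group on C2 would help slightly. The forecaster expected the two methyl groups on C8 to raise the barrier, since C8 must bond to C2. The forecaster judged that the help would be smaller than the cost. The forecaster expected the step to run downhill, since two pi bonds would become two sigma bonds. It expected the two methyl groups on C8 to trim that release.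

I need an energy scale now. Here the level is ωB97M-V/def2-TZVP//B3LYP-D3(BJ)/def2-SVP in the gas phase, energies are told in electronic energy and a barrier is measured from the separated molecules, save where something else is named. The calculation gives a barrier that comes to 12.9 kcal/mol in electronic energy above the separated molecules at ωB97M-V/def2-TZVP//B3LYP-D3(BJ)/def2-SVP in the gas phase. The blind forecast of 15.0 kcal/mol for the barrier in electronic energy above the separated molecules at ωB97M-V/def2-TZVP//B3LYP-D3(BJ)/def2-SVP in the gas phase proved 2.1 kcal/mol too high.

Next I ask where the count starts. The two partners can settle into a complex, and that complex is a second zero. From that zero I get a barrier that comes to 18.0 kcal/mol in electronic energy above the complex of the two partners at ωB97M-V/def2-TZVP//B3LYP-D3(BJ)/def2-SVP in the gas phase. I want the distance between the two zeros too. Counted from the complex of the two partners the barrier in electronic energy at B3LYP-D3(BJ)/def2-SVP in the gas phase is 6.7 kcal/mol higher than counted from the separated molecules. Keep basis-set superposition in mind: with a double-zeta basis, partners that sit close use each other's basis functions, so the complex and the saddle point both come out a few kcal/mol too low relative to the separated molecules.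

Now I hold the structures fixed and change only the level. Level after level on the same structures (the saddle point and the minima on both sides, from B3LYP-D3(BJ)/def2-SVP), the barrier in electronic energy above the separated molecules in the gas phase reads 9.4 kcal/mol at B3LYP-D3(BJ)/def2-SVP, 9.2 kcal/mol at PBE0-D3(BJ)/def2-SVP, 12.8 kcal/mol at ωB97X-D/6-311+G(d,p) and 12.9 kcal/mol at ωB97M-V/def2-TZVP. I read the shifts one by one. With B3LYP-D3(BJ)/def2-SVP as the reference, PBE0-D3(BJ)/def2-SVP//B3LYP-D3(BJ)/def2-SVP moves the barrier, counted from the separated molecules, by no more than 0.2 kcal/mol, in electronic energy in the gas phase: the two values count as about the same. On to the next one. With B3LYP-D3(BJ)/def2-SVP as the reference, ωB97X-D/6-311+G(d,p)//B3LYP-D3(BJ)/def2-SVP gives a barrier, counted from the separated molecules, that is 3.4 kcal/mol higher, in electronic energy in the gas phase.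

The surroundings are the last thing I vary, one at a time. Going from the gas phase to a conductor-like polarizable continuum model of acetonitrile at B3LYP-D3(BJ)/def2-SVP, in electronic energy, moves the barrier, counted from the separated molecules, by 0.6 kcal/mol: the two values count as about the same. The second model of that solvent comes next. Going from the gas phase to the SMD (solvation model based on density) continuum model of acetonitrile at B3LYP-D3(BJ)/def2-SVP, in electronic energy, moves the barrier, counted from the separated molecules, by 0.6 kcal/mol: the two values count as about the same. Then I switch to the other solvent. Going from the gas phase to a conductor-like polarizable continuum model of toluene at B3LYP-D3(BJ)/def2-SVP, in electronic energy, moves the barrier, counted from the separated molecules, by 0.4 kcal/mol: the two values count as about the same. Its second model remains. Going from the gas phase to the SMD (solvation model based on density) continuum model of toluene at B3LYP-D3(BJ)/def2-SVP, in electronic energy, moves the barrier, counted from the separated molecules, by 0.9 kcal/mol: the two values count as about the same.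

Where does the step lead? I turn to the ring at the end of the path. The step delivers a -35.5 kcal/mol reaction energy in electronic energy between the separate, relaxed molecules of the two sides at ωB97M-V/def2-TZVP//B3LYP-D3(BJ)/def2-SVP in the gas phase. The blind forecast of -31.0 kcal/mol for the reaction energy in electronic energy between the separate, relaxed molecules of the two sides at ωB97M-V/def2-TZVP//B3LYP-D3(BJ)/def2-SVP in the gas phase proved 4.5 kcal/mol too high. The path shows a -30.5 kcal/mol reaction energy in electronic energy between the minima at the two ends of the path at ωB97M-V/def2-TZVP//B3LYP-D3(BJ)/def2-SVP in the gas phase. The path also shows a -21.3 kcal/mol reaction energy in electronic energy between the minima at the two ends of the path at B3LYP-D3(BJ)/def2-SVP in the gas phase.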